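Methoxymethyl member: `COC[C:9]1=[CH:1][C:4](=O)[C@@H:7]1[Si](C)(C)C>>COC/[C:9]([CH:1]=[C:4]=O)=[CH:7]\[Si](C)(C)C`. 3-furyl member: `C[Si](C)(C)[C@@H:7]1[C:4](=O)[CH:1]=[C:9]1c1ccoc1>>C[Si](C)(C)/[CH:7]=[C:9](\c1ccoc1)[CH:1]=[C:4]=O`.

Taken from left to right as drawn, the one reaction is an electrocyclic ring opening of a cyclobutenone to a vinylketene and so is the other.

The methoxymethyl member and the 3-furyl member share the same core. On the left-hand side of each stands a four-membered ring of C1, C4, C7 and C9, with the carbonyl oxygen on C4, the ring double bond between C1 and C9, and the trimethylsilyl group on C7. On the right-hand side the ring is gone: each member is an open chain, with the ketene unit at C1 and C4 and the trimethylsilyl group on C7 as an alkene carbon. The bond changes are the same in both members. C4-C7 breaks. C4-C1 rises to a double bond, and so does C9-C7. C1-C9 drops to a single bond. The one group changed sits on C9. In the methoxymethyl member it is bonded through its methylene carbon; in the 3-furyl member it is a five-membered oxygen ring bonded through a ring carbon. On each side of each reaction the group stands directly on C9, an atom whose bonds change, and C9 is next to C7, one end of the bond that breaks.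

The four reaction energies are electronic energies, computed for the gas phase; reaction energies are ranked with their signs, the more negative being the lower, and not ranked at 1.0 kcal/mol or less apart; reactants and products keep the structures optimised at B3LYP-D3(BJ)/def2-SVP, at whichever level their energy is computed; both reaction energies are defined alike: the difference between the reactant and the product, each at its lowest located minimum, with the left-hand side subtracted.

Taken at B3LYP-D3(BJ)/def2-SVP, the reaction energy is -3.8 kcal/mol in the methoxymethyl member's case and 2.5 kcal/mol in the 3-furyl member's; the two differ by 6.3 kcal/mol, with the methoxymethyl member the lower.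

The reaction energies at B3LYP-D3(BJ)/def2-TZVP are -6.8 kcal/mol (the methoxymethyl member) and -0.1 kcal/mol (the 3-furyl member); the methoxymethyl member's reaction energy is the lower of the two, by 6.7 kcal/mol.

The 3-furyl member's reaction energy less the methoxymethyl member's equals the energy of an exchange on paper, in which the 3-furyl member's reaction runs forwards and the methoxymethyl member's backwards.

From B3LYP-D3(BJ)/def2-SVP to B3LYP-D3(BJ)/def2-TZVP, -3.0 kcal/mol is the shift of the methoxymethyl member's reaction energy and -2.6 kcal/mol that of the 3-furyl member's; the difference was +6.3 kcal/mol and becomes +6.7 kcal/mol: a change of 0.4 kcal/mol.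

For this class the count runs over 350 pairs, which draw on 307 reactions: signs aside, the median is 1.9 kcal/mol for a reaction energy's shift and 0.7 kcal/mol for a difference's change, and 1.4 kcal/mol bounds the change in eight pairs out of ten; 259 pairs can be ranked at B3LYP-D3(BJ)/def2-SVP, and at B3LYP-D3(BJ)/def2-TZVP the ranking is unchanged in 220, reversed in none and lost, as too close, in 39; this pair was itself counted.

For a pair of the class that was not counted, carry the difference at B3LYP-D3(BJ)/def2-SVP over unchanged; eight times out of ten the difference at B3LYP-D3(BJ)/def2-TZVP lies within 1.4 kcal/mol of that; the lower member stays the lower in 220 of 259 pairs that can be ranked; for a single reaction energy the median shift is 1.9 kcal/mol, two times the difference's 0.7 kcal/mol or more; the counts compare one setting with the other and give no verdict on either level.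

In this pair the difference changes by 0.4 kcal/mol, within the rule's 1.4 kcal/mol; the methoxymethyl member stays the lower member, at B3LYP-D3(BJ)/def2-SVP and at B3LYP-D3(BJ)/def2-TZVP.

How often such an estimate holds was counted on some computed cases of the class; for further cases it may hold less often.

On the same geometries the more reliable ωB97M-V/def2-TZVP gives reaction energies of -2.2 kcal/mol for the methoxymethyl member and +3.2 kcal/mol for the 3-furyl member. In electronic energy the step for the 3-furyl member is therefore uphill, not downhill.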